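`CC(C)(C)OC(=O)[N:4]1[CH2:1][CH2:2][C:8]([CH2:3]c2cccc(C(F)(F)F)c2)([C:6](=O)O)[CH2:7][CH2:5]1`

The ring atoms C5-C7-C8-C2-C1-N4 are the part that moves, and they are where the answer to your question, how does this molecule change its shape, begins. Look at the drawing: `CC(C)(C)OC(=O)[N:4]1[CH2:1][CH2:2][C:8]([CH2:3]c2cccc(C(F)(F)F)c2)([C:6](=O)O)[CH2:7][CH2:5]1`.

The step is a piperidine ring moving out of its chair. Every bond stays in place along the way, and start and end are drawn alike. Both energies and geometries rest on OrbMol v2, which is a neural network potential.

Now see what sits on that ring. N4 and C8 stand opposite each other, and you can walk from N4 to C8 through C1 and C2, or through C5 and C7. Those methylene carbons carry only hydrogens, and all the substitution sits at the far ends of the ring. N4 bears a tert-butoxycarbonyl group, a carbamate whose carbonyl carbon is bonded straight to the ring nitrogen. C8 has no hydrogen at all. Besides its ring neighbours C2 and C7, it holds C3 and C6. C3 is a methylene that leads to a benzene ring with a trifluoromethyl group at a meta position, and C6 is the carbon of a carboxylic acid.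

The drawing leaves several things open. Which way does each group on C8 point in the starting chair? Must a chair holding an axial group be the lower chair of the ring? What shape does the ring reach? Does the geometry at N4 change along the path? How strongly is the ring puckered at each point? And what does the step cost in energy?

Take these in order. C3 on C8 is equatorial and C6 on C8 is axial in the starting chair. A chair with an axial group need not be the lower of the ring's two chairs. The ring sets out as a chair and finishes as a twist-boat. The sum of the three bond angles at N4 goes from about 360° in the chair to 360° in the transition state and to about 360° in the twist-boat. The total pucker of the ring reads 0.59 Å at the transition state, against 0.54 Å in the chair and 0.76 Å in the twist-boat.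

The potential was fitted to ωB97M-V in def2-TZVPD. With the shapes in hand, turn to the energies of the motion. Gas-phase electronic energy is meant, measured from the starting minimum. Between the chair and the twist-boat, the path crosses a saddle point 6.1 kcal/mol above the start. The path was followed from one initial conformer. The step ends 3.3 kcal/mol above its start. The twist-boat sits behind a return barrier of 2.8 kcal/mol. The inverted chair lies beyond this step and was not computed.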